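The ring in which the bonds change has six atoms, and the reaction as drawn names them: `C=C/C=C/[c:3]1o[cH:6][cH:2][cH:1]1.CO/[CH:4]=[CH:9]/C#N>>C=C/C=C/[C@:3]12O[C@H:6]([CH:2]=[CH:1]1)[C@H:4](OC)[C@H:9]2C#N`. As drawn, from left to right, this step is a Diels-Alder reaction. C3 and C6 are the two ring carbons joined to the ring oxygen; C3 carries the open chain of four carbons, and C6 carries a hydrogen. C4 bears the methoxy group and C9 the cyano group. Two bonds form, C3-C9 and C6-C4, and the six atoms of the ring are C3, C1, C2, C6, C4 and C9. C1-C2 rises to a double bond. C3-C1 drops to a single bond, C2-C6 drops to a single bond and C9-C4 drops to a single bond. The transition state is exo, with the cyano group as the reference group.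

How high is the saddle point of this step? In which kind of energy is that height quoted, and from which starting point? To fix the terms, unless something else is named, barriers are counted from the separated molecules and given in electronic energy, in the gas phase, at ωB97M-V/def2-TZVP//B3LYP-D3(BJ)/def2-SVP. For this step the calculation places the saddle point at a 24.6 kcal/mol barrier above the separated molecules, in electronic energy at ωB97M-V/def2-TZVP//B3LYP-D3(BJ)/def2-SVP in the gas phase.

Zero-point energy is the vibrational energy that a molecule retains even in its lowest state. With that term the saddle point lies at a 25.7 kcal/mol barrier above the separated molecules, in electronic energy with zero-point energy at ωB97M-V/def2-TZVP//B3LYP-D3(BJ)/def2-SVP in the gas phase. Enthalpy brings a 24.9 kcal/mol barrier above the separated molecules, in enthalpy at ωB97M-V/def2-TZVP//B3LYP-D3(BJ)/def2-SVP in the gas phase. Free energy is the next kind, with a 39.8 kcal/mol barrier above the separated molecules, in free energy (harmonic, 1 atm) at ωB97M-V/def2-TZVP//B3LYP-D3(BJ)/def2-SVP in the gas phase. The treatment of the low modes gives a 40.3 kcal/mol barrier above the separated molecules, in free energy (low modes after Grimme, 1 atm) at ωB97M-V/def2-TZVP//B3LYP-D3(BJ)/def2-SVP in the gas phase. The standard state is the remaining setting. For the harmonic treatment the other standard state gives a 37.9 kcal/mol barrier above the separated molecules, in free energy (harmonic, 1 M) at ωB97M-V/def2-TZVP//B3LYP-D3(BJ)/def2-SVP in the gas phase. With the low-mode treatment it gives a 38.4 kcal/mol barrier above the separated molecules, in free energy (low modes after Grimme, 1 M) at ωB97M-V/def2-TZVP//B3LYP-D3(BJ)/def2-SVP in the gas phase.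

Each of these figures starts from the separated molecules. From where else can the count begin? A second count places the saddle point at a 30.6 kcal/mol barrier above the complex of the two partners, in electronic energy at ωB97M-V/def2-TZVP//B3LYP-D3(BJ)/def2-SVP in the gas phase. The same zero in free energy yields a 35.1 kcal/mol barrier above the complex of the two partners, in free energy (harmonic, 1 M) at ωB97M-V/def2-TZVP//B3LYP-D3(BJ)/def2-SVP in the gas phase. How far apart do the two zeros lie? Counted from the complex of the two partners the barrier in electronic energy at B3LYP-D3(BJ)/def2-SVP in the gas phase is 7.4 kcal/mol higher than counted from the separated molecules. Keep basis-set superposition in mind: with a double-zeta basis, partners that sit close use each other's basis functions, so the complex and the saddle point both come out a few kcal/mol too low relative to the separated molecules.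

Where does the step lead? The step has a 7.3 kcal/mol reaction energy between the minima at the two ends of the path, in electronic energy at ωB97M-V/def2-TZVP//B3LYP-D3(BJ)/def2-SVP in the gas phase. It also shows a 17.1 kcal/mol reaction energy between the minima at the two ends of the path, in electronic energy at B3LYP-D3(BJ)/def2-SVP in the gas phase.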